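The groups at the reacting atoms can be read directly from the reaction as drawn, `COC(=O)[N-:9]/[N+:8](C)=[N:3]/C.C[Se][CH:5]=[CH2:2]>>COC(=O)[N:9]1[N:8](C)[N:3](C)[CH2:2][C@H:5]1[Se]C`. The step drawn here, read from left to right, is a 1,3-dipolar cycloaddition of an azimine to an alkene.

In the azimine `C/[N:3]=[N+:8](\C)[N-:9]C(=O)OC`, three nitrogens stand in a chain. N9, at one end, carries the formal negative charge and bears a methoxycarbonyl group, an ester group attached through its carbonyl carbon. The central N8 carries the formal positive charge and a methyl group. N3, at the other end, bears a methyl group of its own and is joined to N8 by the double bond of the drawn structure. The partner, `[CH2:2]=[CH:5][Se]C`, is methyl vinyl selenide. C5 is the alkene carbon that bears one hydrogen and the selenium atom, and the selenium in turn carries a methyl group. C2 is the unsubstituted methylene end of the alkene.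

The drawn pairing joins each end of the nitrogen chain to one alkene carbon: the methyl-bearing N3 to the methylene end C2, and the ester-bearing N9 to the selenium-bearing C5. Two bonds form, N3-C2 and N9-C5. N3-N8 drops to a single bond, and C2-C5 drops to a single bond. The product `COC(=O)[N:9]1[C@H:5]([Se]C)[CH2:2][N:3](C)[N:8]1C` contains a new saturated five-membered ring made up of N9, N8, N3, C2 and C5, and the formal charges on N8 and N9 are gone. In this ring, C5 bears selenium, hydrogen and N9 and is drawn as a stereocentre of one configuration, while C2 is a methylene group attached to N3.

On geometries from B3LYP-D3(BJ)/def2-SVP throughout: electronic energies in the gas phase, with barriers from the separated molecules. This step's numbers are for its exo transition state. This step's barrier is 15.6 kcal/mol at B3LYP/def2-SVP and 5.8 kcal/mol at B3LYP-D3(BJ)/def2-SVP: it moves by -9.8 kcal/mol. Over 162 steps of the class, computed alike, that change has a median of -10.3 kcal/mol; its middle eight tenths run from -11.6 kcal/mol to -8.5 kcal/mol: this step lies inside that span. Add the class's median to a barrier at B3LYP/def2-SVP: in eight of ten or more of these steps the sum lay within 1.8 kcal/mol of the barrier at B3LYP-D3(BJ)/def2-SVP; on a next step of the class allow for as much. This step's own sum, 5.3 kcal/mol, misses its barrier at B3LYP-D3(BJ)/def2-SVP by 0.5 kcal/mol: within the allowance; with nothing added the two barriers lie 9.8 kcal/mol apart; this step is itself among the 162 steps counted. On the same geometries the more reliable ωB97M-V/def2-TZVP gives this step a barrier of 13.6 kcal/mol.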